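Which bonds change in the step `C[N+:7](C)([CH2:1][CH:9]=[CH2:4])[CH-:5][c:2]1ccccn1>>C[N:7](C)[C@@H:5]([CH2:4][CH:9]=[CH2:1])[c:2]1ccccn1`, and what stands at the reacting atoms on each side of it?

The bond C4-C5 has to form and the bond C1-N7 has to break. As drawn, from left to right, this step is a [2,3]-sigmatropic rearrangement of an allylic sulfonium or ammonium ylide.

The reactant, `[CH2:4]=[CH:9][CH2:1][N+:7](C)(C)[CH-:5][c:2]1ccccn1`, is a neutral molecule with two formal charges, plus on N7 and minus on C5. N7 carries two methyl groups, an allyl group attached through C1, and C5. C5 carries one hydrogen and a pyridine ring, attached through C2, the ring carbon next to the ring nitrogen. In the allyl group, C1 is a methylene, C9 bears one hydrogen, and C4 is a terminal methylene, double-bonded to C9.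

The product, `[CH2:1]=[CH:9][CH2:4][C@@H:5]([c:2]1ccccn1)[N:7](C)C`, is an amine with no formal charges. N7 has three substituents: the two methyl groups and C5. C5 has four different partners, namely hydrogen, N7, C2 and C4, and it is a stereocentre, drawn as one enantiomer. C4-C9 drops to a single bond and C9-C1 rises to a double bond. C4 is now a methylene between C5 and C9, and C1 is a terminal methylene.

Reaction energies are differences between the reactant and the product, each at its lowest located minimum; electronic energies in the gas phase are used throughout; both levels are run on one set of geometries, from B3LYP-D3(BJ)/def2-SVP. This step's reaction energy reads -42.2 kcal/mol at B3LYP-D3(BJ)/def2-SVP and -41.9 kcal/mol at B3LYP-D3(BJ)/def2-TZVP: the reaction energy shifts by +0.3 kcal/mol. For this class (67 counted steps), the shift has a median of +5.5 kcal/mol, eight of ten from +1.5 kcal/mol to +6.6 kcal/mol; this step, one of those counted, lies under that span. As to a further step of the class, add 5.5 kcal/mol to the value at B3LYP-D3(BJ)/def2-SVP, and the result estimates that step's reaction energy at B3LYP-D3(BJ)/def2-TZVP; 4.0 kcal/mol is the margin, that span's farthest reach from its median; such a margin covers the move from one level to the other and says nothing of the error left at the second; the margin, 4.0 kcal/mol, is more than half of the median's 5.5 kcal/mol: the rule tells which way the reaction energy shifts rather than by how much. Applied to this step, the rule turns -42.2 kcal/mol into -36.7 kcal/mol (plus 5.5 kcal/mol); at B3LYP-D3(BJ)/def2-TZVP the calculation gives -41.9 kcal/mol, 5.2 kcal/mol away, outside the margin; without the median shift the two values lie 0.3 kcal/mol apart: on this step the rule widens the gap.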